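`COC(=O)C[C:5](=[CH2:6])[CH2:8][S@@:4](C)=[O:2]>>COC(=O)C[C:5]([CH2:6][O:2][S:4]C)=[CH2:8]`

`C[S@@:4]([CH2:8][C:5](OC(F)(F)F)=[CH2:6])=[O:2]>>C[S:4][O:2][CH2:6][C:5](OC(F)(F)F)=[CH2:8]`

The two reactions shown share their class: either one, taken from left to right as drawn, is a [2,3]-sigmatropic rearrangement of an allylic sulfoxide or selenoxide (the Mislow-Evans type).

One change separates the two structures: the group on C5, which is (methoxycarbonyl)methyl in the (methoxycarbonyl)methyl member and trifluoromethoxy in the trifluoromethoxy member. Left-hand side, both members: C5 is double-bonded to the terminal methylene C6, and the other methylene, C8, carries S4, which has a methyl group and a double bond to O2. Right-hand side, both members: C5 is double-bonded to C8, now the terminal methylene, while C6 carries O2, and O2 is linked to S4, which keeps its methyl group. C6-O2 forms and C8-S4 breaks. C5-C8 rises to a double bond, C6-C5 drops to a single bond, and S4-O2 drops to a single bond. The changed group stands directly on C5 on both sides, so it is on an atom whose bonds change, and C5 lies between C6 and C8 in every drawing. In the (methoxycarbonyl)methyl member the group is attached through its methylene carbon, which bears the ester carbon. In the trifluoromethoxy member it is attached through its oxygen, which bears the trifluoromethyl carbon.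

Neither the kind of energy nor the medium changes: each number is an electronic reaction energy in the gas phase; for both members the reaction energy is taken between the reactant and the product, each at its lowest located minimum, right-hand side less left-hand side; at neither level is a structure relaxed again: reactants and products stand as optimised at B3LYP-D3(BJ)/def2-SVP; lower means further towards the negative; at 1.0 kcal/mol or less apart, two reaction energies are too close to call.

Taken at M06-2X/def2-TZVP, the reaction energy is -0.3 kcal/mol in the (methoxycarbonyl)methyl member's case and 0.8 kcal/mol in the trifluoromethoxy member's: a difference of 1.1 kcal/mol, and the (methoxycarbonyl)methyl member lies lower.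

For the reaction energy at ωB97M-V/def2-TZVP the calculation returns 2.1 kcal/mol for the (methoxycarbonyl)methyl member and 2.3 kcal/mol for the trifluoromethoxy member: too close to call, the difference being 0.2 kcal/mol.

Subtracting the (methoxycarbonyl)methyl member's reaction energy from the trifluoromethoxy member's gives the energy of a formal exchange: the trifluoromethoxy member's reaction forwards, the (methoxycarbonyl)methyl member's backwards.

From M06-2X/def2-TZVP to ωB97M-V/def2-TZVP, +2.4 kcal/mol is the shift of the (methoxycarbonyl)methyl member's reaction energy and +1.5 kcal/mol that of the trifluoromethoxy member's; the difference was +1.1 kcal/mol and becomes +0.2 kcal/mol: a change of 0.9 kcal/mol.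

For this class the count runs over 155 pairs, which draw on 130 reactions: a pair's difference changes by a median of 0.3 kcal/mol, against 1.7 kcal/mol for a reaction energy alone, both as sizes; in eight pairs out of ten the change is 0.5 kcal/mol or less; for the 96 pairs that can be ranked at M06-2X/def2-TZVP, the ranking at ωB97M-V/def2-TZVP is the same in 83, reversed in none and too close to call in 13; the pairs counted for the class include this pair.

Looking ahead to the next pair of this class, the difference at M06-2X/def2-TZVP is kept as the estimate at ωB97M-V/def2-TZVP, with 0.5 kcal/mol either way covering eight cases out of ten; in 83 of the 96 ranked pairs the lower member stays the same; for a single reaction energy the median shift is 1.7 kcal/mol: at least twice a difference's 0.3 kcal/mol; the 0.5 kcal/mol reflects how the differences scatter, not how accurate either level is.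

This pair's own difference changes by 0.9 kcal/mol between the two settings, outside the rule's 0.5 kcal/mol; and a ranking is possible at M06-2X/def2-TZVP (the (methoxycarbonyl)methyl member lower) but not at ωB97M-V/def2-TZVP.

How often such an estimate holds was counted on some computed cases of the class; for further cases it may hold less often.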